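I start with what is drawn. The first molecule is `C/[CH:8]=[N+:9](/C)[O-:7]`. C8 carries a methyl group and one hydrogen. N9 carries a methyl group and the formal positive charge. O7 carries the formal negative charge. The second molecule is `N#C[C:4](C#N)=[CH2:3]`. C4 carries both cyano groups. C3 is a bare methylene end.

Now the fork. The three atoms C8, N9 and O7 offer two ends, and the alkene offers two ends. That gives two ways to pair them. On the substituted carbon at carbon path, C8-C4 forms and O7-C3 forms. The product is `C[C@@H:8]1[N:9](C)[O:7][CH2:3][C:4]1(C#N)C#N`, a ring of five atoms with the dicyano carbon next to C8. On the substituted carbon at oxygen path, C8-C3 forms and O7-C4 forms. The product is `C[C@@H:8]1[CH2:3][C:4](C#N)(C#N)[O:7][N:9]1C`, again a ring of five atoms, now with the dicyano carbon bonded to O7. On both paths C8-N9 drops to a single bond, and the alkene's double bond does too.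

What would one expect from the structures alone? The forecaster mistook C8 for the nucleophilic end of the first molecule; in a nitrone like this one, that end is the oxygen, O7. It reasoned that the two cyano groups would leave C3 as the place where a nucleophile should attack. The forecaster pictured C8 meeting C3, with the charge growing on C4 expected to be steadied by the cyano groups and then caught by O7. The forecaster argued that the space around the atoms should point the same way, since the small oxygen would pair with the substituted C4 and the substituted C8 would pair with the bare C3. The forecaster expected that the substituted carbon at oxygen path would have the lower barrier, and that the preference would be a clear one.

I need a convention for the energies: barriers are counted from the separated molecules; unless something else is named they are given in electronic energy, in the gas phase, at ωB97M-V/def2-TZVP//B3LYP-D3(BJ)/def2-SVP. On the ranking of the two barriers, the blind forecast that the substituted carbon at oxygen path would have the lower barrier does not hold: the barrier in electronic energy above the separated molecules at ωB97M-V/def2-TZVP//B3LYP-D3(BJ)/def2-SVP in the gas phase on the substituted carbon at oxygen path, 6.5 kcal/mol, is higher than that on the substituted carbon at carbon path, -1.1 kcal/mol. As for the size of the separation, the blind forecast of 5.0 kcal/mol for the gap by which the substituted carbon at oxygen path would lie below the other, both barriers taken in electronic energy above the separated molecules at ωB97M-V/def2-TZVP//B3LYP-D3(BJ)/def2-SVP in the gas phase, came out 12.6 kcal/mol too large.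

I commit to the verdict next. In the calculation, the barrier in electronic energy above the separated molecules at ωB97M-V/def2-TZVP//B3LYP-D3(BJ)/def2-SVP in the gas phase of the substituted carbon at carbon path lies 7.6 kcal/mol below that of the substituted carbon at oxygen path. Among these two, the substituted carbon at carbon path is favoured over the substituted carbon at oxygen path, of the paths computed.

I also check the products. The computed energies say that the reaction energy in electronic energy between the separate, relaxed molecules of the two sides at ωB97M-V/def2-TZVP//B3LYP-D3(BJ)/def2-SVP in the gas phase on the substituted carbon at carbon path, -30.3 kcal/mol, is lower than that on the substituted carbon at oxygen path, -27.6 kcal/mol.

Now I go into the transition states, one question at a time. A word on the measure: by bond order is meant the Wiberg bond order in the IAO basis, at B3LYP-D3(BJ)/def2-SVP.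

I take the substituted carbon at carbon path. Which new bond has come how far? The optimised saddle point says that O7-C3 has made 68% of its change in bond order at the transition state of the substituted carbon at carbon path, while C8-C4 has made 22% of its change in bond order. Put as a sequence, O7-C3 is further along than C8-C4 at the transition state of the substituted carbon at carbon path. As for its place along the path, the transition state of the substituted carbon at carbon path is central.

I turn to the substituted carbon at oxygen path. Here C8-C3 has made 49% of its change in bond order at the transition state of the substituted carbon at oxygen path, and O7-C4 has made 19% of its change in bond order. In this saddle point C8-C3 is further along than O7-C4 at the transition state of the substituted carbon at oxygen path. On its place along the path, the transition state of the substituted carbon at oxygen path is early.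

How evenly do the changing bonds move in each? Side by side, the synchronicity at the transition state of the substituted carbon at oxygen path, 0.57, is larger than that at the transition state of the substituted carbon at carbon path, 0.50.

One more quantity is left: the average over the two forming bonds. For the two saddle points, the mean share of their change in bond order that the two forming bonds have made at the transition state of the substituted carbon at oxygen path, 34%, is smaller than that at the transition state of the substituted carbon at carbon path, 45%.

Does that mean share go along with the barrier in this pair?

In this pair the lower barrier in electronic energy above the separated molecules at ωB97M-V/def2-TZVP//B3LYP-D3(BJ)/def2-SVP in the gas phase goes with the larger mean share of their change in bond order that the two forming bonds have made at the transition state.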